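What barrier does this step have, and how long are its two changing bonds at the saddle point: `c1cn(c2ncn[c:9](c12)[Cl:2])Cc1nnn(c1)[C@@H]1O[C@@H]([C@@H](Oc2ccc(cc2)C)C1)COc1ccc(C)cc1.C1[NH:3]CCC1>>C1[C@@H]([C@@H](COc2ccc(cc2)C)O[C@H]1n1nnc(c1)Cn1ccc2c1ncn[c:9]2[NH+:3]1CCCC1)Oc1ccc(C)cc1.[Cl-:2]`?

Seeing these structures, the forecaster thought that the neutral amine nitrogen N3 would attack the chlorine-bearing carbon C9 of the fused pyrimidine ring. The step is an attack by a neutral amine at a heteroaryl carbon that bears chlorine. Let us read the drawing slowly. In the reactants C9 carries Cl2, and N3 carries a hydrogen. In the product C9-N3 forms and C9-Cl2 breaks, which leaves a positive nitrogen and a chloride ion.

Now follow the forecaster's reasoning on the height of the barrier. The forecaster reasoned that both ring nitrogens could take up negative charge during the attack. It thought that the fused pyrrole ring would donate electrons and make this chloride somewhat less reactive than a simple chloropyrimidine. The forecaster judged that the remote triazole and sugar portion would have almost no direct influence. The main difficulty should be the gas phase itself. Two neutral molecules would have to develop separated charges, positive on the ammonium nitrogen and negative on the ring and the departing chloride. The forecaster reasoned that only internal attraction would stabilise this, especially a weak contact from the hydrogen on N3 to the leaving chlorine. Attraction between the partners should offset some of the cost, yet the forecaster judged that the uncompensated charge separation would remain the main burden.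

For the geometry, the forecaster reasoned that an ammonium cation paired with chloride would be poorly stabilised, so it expected a transition state lying toward the product. C9-N3 should be substantially formed there, and C9-Cl2 should be strongly stretched because chloride departure would relieve the tetrahedral carbon.

Let us turn to the calculation.

The neural network potential OrbMol v2 yielded energies and geometries. Gas-phase electronic energy is meant, counted from the isolated molecules. The climb for this pair of molecules comes out as a 13.5 kcal/mol barrier. The blind forecast of 29.0 kcal/mol for the barrier ended up 15.5 kcal/mol too high. The path began from one starting conformer.

Next, the transition state itself. GFN2-xTB provided both the charges and the Wiberg bond orders. Between the two partners, the substrate has taken up electron density at the transition state, and the pyrrolidine has given up electron density at the saddle point. Bond by bond, the saddle point has C9-N3 with a bond order of 0.60 at the saddle point and C9-Cl2 with a bond order of 0.79.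

Now for the lengths you asked about. On the nitrogen side the product has C9-N3 measuring 1.45 Å at the path's product end, and the saddle point has C9-N3 at 1.70 Å in the transition state. The guess of 1.75 Å for C9-N3 came out 0.05 Å too long. On the chlorine side the reactant has C9-Cl2 measuring 1.73 Å in the path's first minimum, and the saddle point has C9-Cl2 measuring 1.87 Å at the saddle. The forecast of 2.15 Å for C9-Cl2 ended up 0.28 Å too long. The potential aims to copy ωB97M-V/def2-TZVPD. The energy of the saddle point was lowered by three tenths of a kcal/mol, to match DFT on related steps.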